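`C[C:1]#[N+:4][S-:3].C[C:8](C)=[CH:6]C=O`

Exam question: what happens to the barrier and to the transition state when the formyl group on C6 of the alkene `C[C:8](C)=[CH:6]C=O` is exchanged for the methoxycarbonyloxy group of `COC(=O)OC=C(C)C`, each alkene meeting `C[C:1]#[N+:4][S-:3]`?

Two bonds form, C1-C6 and S3-C8, while C1-N4 drops to a double bond and C6-C8 drops to a single bond. C1 is joined to N4 and N4 to S3, and C8 is joined to C6, so the two new bonds close a ring. The group that varies stands on C6, an atom that gains a bond. It is attached through carbon in the formyl member and through oxygen in the methoxycarbonyloxy member. The methyl group on C1 and the two methyl groups on C8 are common to both members.

Three questions are open. How high is the barrier in each member? Which of the new bonds answers to the exchange, C1-C6 at the carbon that carries the group, or S3-C8 at the neighbouring carbon? Where on the reacting atoms does the charge sit?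

What follows is electronic energy at ωB97M-V/def2-TZVP on geometries from B3LYP-D3(BJ)/def2-SVP in the gas phase wherever nothing else is named, with each barrier counted from the separated molecules. In the calculation, going from the formyl member to the methoxycarbonyloxy member raises the barrier in electronic energy above the separated molecules at ωB97M-V/def2-TZVP//B3LYP-D3(BJ)/def2-SVP in the gas phase by 7.4 kcal/mol, from 6.1 kcal/mol to 13.5 kcal/mol. The same pair has a second reading: the barrier in electronic energy above the separated molecules at B3LYP-D3(BJ)/def2-SVP in the gas phase for the formyl member, 2.8 kcal/mol, is lower than that for the methoxycarbonyloxy member, 8.1 kcal/mol.

Now for the two transition states. By bond order is meant the Wiberg bond order in the IAO basis, by charge the IAO charge, at B3LYP-D3(BJ)/def2-SVP. As for their position on the path, the transition state is early in both members. The exchange was made on C6, and the bond to ask about at that atom is C1-C6. The share of its change in bond order that C1-C6 has made at the transition state of the formyl member, 28%, and that at the transition state of the methoxycarbonyloxy member, 32%, are about the same. The next bond to ask about is S3-C8, at the carbon next to the group. The share of its change in bond order that S3-C8 has made at the transition state of the methoxycarbonyloxy member, 27%, is smaller than that at the transition state of the formyl member, 38%.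

What of the charges? At C6, the atom that carries the group, the charge on C6 at the transition state of the formyl member, -0.25 e, is more negative than that at the transition state of the methoxycarbonyloxy member, -0.01 e. Across the new bond on C1, the charge on C1 at the transition state of the formyl member, 0.17 e, is more positive than that at the transition state of the methoxycarbonyloxy member, 0.12 e. At C8, the carbon with the two methyl groups, the charge on C8 at the transition state of the methoxycarbonyloxy member, 0.04 e, is more negative than that at the transition state of the formyl member, 0.07 e.

The step ends in the ring compounds `CC1=NSC(C)(C)[C@H]1C=O` and `COC(=O)O[C@@H]1C(C)=NSC1(C)C`. Computed for the whole step, the reaction energy in electronic energy between the separate, relaxed molecules of the two sides at ωB97M-V/def2-TZVP//B3LYP-D3(BJ)/def2-SVP in the gas phase for the formyl member, -45.4 kcal/mol, is higher than that for the methoxycarbonyloxy member, -48.3 kcal/mol.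

There remains S3, the sulfur of the second new bond. The charge on S3 at the transition state of the formyl member, 0.03 e, is more positive than that at the transition state of the methoxycarbonyloxy member, -0.02 e. Does the charge on S3 at the transition state go along with the barrier in this pair?

In this pair the lower barrier in electronic energy above the separated molecules at ωB97M-V/def2-TZVP//B3LYP-D3(BJ)/def2-SVP in the gas phase goes with the more positive charge on S3 at the transition state.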